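`[CH2:1]1[CH:8]([CH2:3][CH2:5][N:4]([CH2:2]1)[CH2:7][C@H](O)COc1ccc2c(C)cc(=O)oc2c1)[c:6]1c2ccc(F)cc2on1`

You asked what this ring does when it moves. Start with its neighbours. On the ring carbon C8 sits C6, a carbon of a fused ring pair in which a fluorinated benzene ring is joined to a ring holding a bonded nitrogen and oxygen. On the ring nitrogen N4 sits C7, a methylene group bonded to a stereocentre that carries a hydroxyl group, and the chain runs on through an ether oxygen to a methylated coumarin. Here is the whole molecule: `[CH2:1]1[CH:8]([CH2:3][CH2:5][N:4]([CH2:2]1)[CH2:7][C@H](O)COc1ccc2c(C)cc(=O)oc2c1)[c:6]1c2ccc(F)cc2on1`. No bond forms or breaks: this is a piperidine ring leaving its chair. The moving atoms are C5-C3-C8-C1-C2-N4, with C2 and C5 flanking N4, C1 and C3 flanking C8, and those two substituted atoms at opposite corners of the ring. Geometries and energies were obtained with the neural network potential OrbMol v2. The drawing leaves several things open. Which way do C6 and C7 point at the start? Does an axial group settle which chair lies lower? What shape does the ring reach, and what happens to its pucker and to the nitrogen along the way? C6 on C8 is axial and C7 on N4 is equatorial in the starting chair. A chair with an axial group need not be the lower of the ring's two chairs. The ring sets out as a chair and ends as a twist-boat. The total pucker of the ring is 0.56 Å in the chair, 0.60 Å at the transition state and 0.80 Å in the twist-boat. In the chair the angle sum at N4 is about 340°, at the transition state 334°, in the twist-boat about 335°. Barriers start from the first minimum, in gas-phase electronic energy. Leaving the chair costs an 8.2 kcal/mol barrier. One starting conformer lies behind the barrier. The step ends 3.0 kcal/mol above its start. The potential approximates ωB97M-V in def2-TZVPD. The twist-boat climbs 5.2 kcal/mol for the reverse step. The step stops short of the other chair, which was left out.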